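How far does the barrier of `C[CH:9](C)[N+:2](N)(N)/C=[C-:7]/N>>C[CH:9](C)/[C:7](N)=C\[N:2](N)N` move between two kinds of calculation, and what should I allow for on a next step of its kind?

C9-C7 has to be made and C9-N2 has to be broken. The steps of one class all share one pattern of changing bonds between the same elements; in this step a carbon-carbon bond forms and a carbon-nitrogen bond breaks; the members are steps that start from one molecule, taken from a public data set and computed anew. Membership goes by the changing bonds and by which of them share an atom, not by what else the molecule bears; the largest member has 10 non-hydrogen atoms.

Now look at the reactant, `C[CH:9](C)[N+:2](N)(N)/C=[C-:7]/N`. N2 is a nitrogen with a formal positive charge and four neighbours: C9, two amino groups and a vinylic carbon. C9 is the methine carbon of an isopropyl group, and it bears two methyl groups and one hydrogen. The vinylic carbon bears one hydrogen and is doubly bonded to C7. C7 carries the formal negative charge, and its one other neighbour is an amino group. In the product, `C[CH:9](C)/[C:7](N)=C\[N:2](N)N`, the new bond joins C9 to C7. C7 is neutral and bears the isopropyl group beside its amino group, and N2 is a neutral nitrogen with three neighbours, having lost C9.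

Geometries from B3LYP-D3(BJ)/def2-SVP; on them electronic energies in the gas phase, barriers from the minimum at the reactant end of the path. At B3LYP-D3(BJ)/def2-SVP this step's barrier is 39.4 kcal/mol, at ωB97M-V/def2-TZVP 46.9 kcal/mol: a move by +7.5 kcal/mol. Of its class 155 steps are computed alike: for them that move has a median of +0.3 kcal/mol, and eight of ten lie between -5.1 kcal/mol and +6.3 kcal/mol: this step lies over the upper end of that span. The class's median move is small, +0.3 kcal/mol, so it is the allowance that counts; the barrier at ωB97M-V/def2-TZVP of a next step computed alike is estimated by its barrier at B3LYP-D3(BJ)/def2-SVP with the class's median added, give or take 6.0 kcal/mol: of the steps counted, eight of ten or more bear that out. Taken as it is, this step's barrier at B3LYP-D3(BJ)/def2-SVP misses the one at ωB97M-V/def2-TZVP by 7.5 kcal/mol; with the median added the sum reads 39.7 kcal/mol and misses by 7.2 kcal/mol: outside the allowance. This step belongs to the 155 steps counted.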